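`C/[N+:4]([CH2-:8])=[CH:1]\C#N.COC[C:9]#[CH:2]>>COC[C:9]1=[CH:2][CH2:8][N:4](C)[C@H:1]1C#N`

`C/[N+:4]([CH2-:8])=[CH:1]\C#N.FC(F)(F)[C:9]#[CH:2]>>C[N:4]1[CH2:8][CH:2]=[C:9](C(F)(F)F)[C@@H:1]1C#N`

The two reactions shown share their class: either one, taken from left to right as drawn, is a 1,3-dipolar cycloaddition of an azomethine ylide to an alkyne.

Both reactions start from the same azomethine ylide. In it, C8 is a methylene end with a formal negative charge, N4 carries a formal positive charge, and C1 bears a hydrogen and the cyano group. Each member pairs this molecule with a terminal alkyne, in which C9 and C2 are joined by a triple bond. On the right-hand side of each member stands one molecule. Its ring is five-membered and holds one nitrogen. The right-hand side has two bonds that the left-hand side has not: C1-C9 and C8-C2. C9-C2, a triple bond on the left-hand side, is a double bond on the right-hand side. The carbon-nitrogen double bond of the ylide is a single bond there, and the formal charges are gone. The one group that differs stands on C9: a methoxymethyl group in the methoxymethyl member, a trifluoromethyl group in the trifluoromethyl member. On the left-hand side it is bonded directly to C9, an atom of the triple bond. On the right-hand side it is bonded to the same atom, now a ring carbon joined to C1 and C2.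

Structures are not part of the comparison: reactants and products are the gas-phase ones in both media; either member's reaction energy is a difference between the separate, relaxed molecules of the two sides: right-hand side less left-hand side; only the medium changes; the reaction energies stay electronic and at B3LYP-D3(BJ)/def2-SVP; two reaction energies within 1.0 kcal/mol of each other are too close to call; otherwise the more negative one is named as the lower.

The methoxymethyl member's reaction energy in the gas phase amounts to -75.7 kcal/mol, the trifluoromethyl member's to -79.6 kcal/mol; the trifluoromethyl member's reaction energy is the lower of the two, by 3.9 kcal/mol.

The reaction energies in a conductor-like polarizable continuum model of acetonitrile are -69.6 kcal/mol (the methoxymethyl member) and -74.7 kcal/mol (the trifluoromethyl member): a difference of 5.1 kcal/mol, and the trifluoromethyl member lies lower.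

The trifluoromethyl member's reaction energy less the methoxymethyl member's equals the energy of an exchange on paper, in which the trifluoromethyl member's reaction runs forwards and the methoxymethyl member's backwards.

The step from the gas phase to the conductor-like model of acetonitrile changes the reaction energy of the methoxymethyl member by +6.1 kcal/mol and that of the trifluoromethyl member by +4.9 kcal/mol; with its sign, the difference is -3.9 kcal/mol before and -5.1 kcal/mol after the change, 1.2 kcal/mol apart.

In this class, where 545 pairs of 374 reactions are counted, the median shift of a reaction energy is 4.2 kcal/mol in size, the median change of a difference 0.8 kcal/mol; eight in ten differences change by 1.5 kcal/mol or less; ranking is possible in the gas phase for 468 pairs: in the conductor-like model of acetonitrile the ranking comes out the same in 444, opposite in none, too close to call in 24; this pair is part of that count.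

On a further pair from this class, the difference in the gas phase is kept as the estimate in the conductor-like model of acetonitrile, with 1.5 kcal/mol either way covering eight cases out of ten; in 444 of the 468 ranked pairs the lower member stays the same; single reaction energies are shifted at least twice as much, 4.2 kcal/mol against 0.8 kcal/mol in the median; agreement between the two settings is counted; the accuracy of the continuum model is a separate matter.

This pair's own difference changes by 1.2 kcal/mol between the two settings, within the rule's 1.5 kcal/mol; the trifluoromethyl member stays the lower member, in the gas phase and in the conductor-like model of acetonitrile.

How often such an estimate holds was counted on some computed cases of the class; for further cases it may hold less often.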